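`CCC[C:7]1=[C:3](C#N)[C:5](=[O:10])[C:4](=[O:6])[O:1]1>>CCC[C:7]([C:3](C#N)=[C:5]=[O:10])=[O:1].[C-:4]#[O+:6]`

`N#C[C:3]1=[C:7](c2cccc(Cl)c2)[O:1][C:4](=[O:6])[C:5]1=[O:10]>>N#C[C:3]([C:7](c1cccc(Cl)c1)=[O:1])=[C:5]=[O:10].[C-:4]#[O+:6]`

Taken from left to right as drawn, each of the two reactions is a loss of carbon monoxide from a furan-2,3-dione to an alpha-oxoketene.

The propyl member and the 3-chlorophenyl member share one left-hand skeleton: a five-membered ring running O1, C7, C3, C5, C4 and back to O1, with a double bond between C3 and C7, a cyano group on C3, and carbonyl oxygens O10 on C5 and O6 on C4. Each right-hand side holds two molecules: an open-chain alpha-oxoketene and carbon monoxide, the latter made of C4 and O6.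

Same bond changes in both members. O1-C4 and C4-C5 break, so the ring is gone on the right-hand side and C4 stays bonded to O6 alone. No pair of atoms that is unbonded on the left is bonded on the right; the new bonds are extra bonds between neighbours. O1-C7 rises to a double bond, which makes C7 a ketone carbon with O1 as its oxygen. C3-C7 drops to a single bond. C3-C5 rises to a double bond, which gives the ketene unit of C3, C5 and O10. C4-O6 rises to the triple bond of carbon monoxide.

The changed group is the one on C7: propyl in the propyl member, 3-chlorophenyl in the 3-chlorophenyl member. It stays on C7 on both sides, so it sits directly on an atom whose bonds change. O1, an end of a broken bond, is next to C7; C4 and C5 are further off.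

Both reaction energies are defined alike: the difference between the separate, relaxed molecules of the two sides, with the left-hand side subtracted; neither the kind of energy nor the level changes: each number is an electronic reaction energy at B3LYP-D3(BJ)/def2-SVP; two reaction energies within 1.0 kcal/mol of each other are too close to call; otherwise the more negative one is named as the lower; the four numbers rest on the structures optimised in the gas phase.

In the gas phase, 23.2 kcal/mol is computed as the reaction energy of the propyl member, 26.4 kcal/mol as that of the 3-chlorophenyl member; the propyl member's reaction energy is the lower of the two, by 3.2 kcal/mol.

In a conductor-like polarizable continuum model of toluene the propyl member shows a reaction energy of 24.6 kcal/mol, the 3-chlorophenyl member one of 27.5 kcal/mol: a difference of 2.9 kcal/mol, and the propyl member lies lower.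

Subtracting the propyl member's reaction energy from the 3-chlorophenyl member's gives the energy of a formal exchange: the 3-chlorophenyl member's reaction forwards, the propyl member's backwards.

As the medium changes, the propyl member's reaction energy shifts by +1.4 kcal/mol, the 3-chlorophenyl member's by +1.1 kcal/mol; the difference between the two changes by 0.3 kcal/mol, from +3.2 kcal/mol to +2.9 kcal/mol.

From 281 reactions of this class 387 pairs were formed and counted: this change of medium shifts a reaction energy by 1.0 kcal/mol and the difference within a pair by 0.2 kcal/mol, median sizes; in eight pairs out of ten the difference changes by at most 0.5 kcal/mol; ranking is possible in the gas phase for 227 pairs: in the conductor-like model of toluene the ranking comes out the same in 221, opposite in none, too close to call in 6; this pair was itself counted for the class.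

For one more pair from the class, the difference in the gas phase serves as the estimate in the conductor-like model of toluene, to within 0.5 kcal/mol eight times out of ten; of the 227 ranked pairs the ranking survives in 221; one reaction energy alone shifts by 1.0 kcal/mol in the median, at least double the 0.2 kcal/mol of a difference; whether the continuum model is right in itself, these counts do not say.

For this pair the rule is off by 0.3 kcal/mol, a miss within the 0.5 kcal/mol that covers eight pairs in ten; and the propyl member keeps the lower reaction energy from the gas phase to the conductor-like model of toluene.

How often such an estimate holds was counted on some computed cases of the class; for further cases it may hold less often.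

On the same geometries the more reliable ωB97M-V/def2-TZVP gives gas-phase reaction energies of +15.4 kcal/mol for the propyl member and +16.7 kcal/mol for the 3-chlorophenyl member. In toluene, by the same solvent shifts as above, they become +16.8 kcal/mol for the propyl member and +17.8 kcal/mol for the 3-chlorophenyl member, so there the two reaction energies are too close to rank.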